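You start from the groups on the reacting atoms in `[H]/N=[C:8](\N)[N:6](C)[CH2:9][N:5](C)C>>C[N:6]=[CH2:9].[H]/N=[C:8](\N)[N:5](C)C`: a methylene carbon, C9, is bonded to two nitrogens, N5 and N6, and N6 is also bonded to C8.

A carbon-nitrogen bond forms, two carbon-nitrogen bonds break and a carbon-nitrogen single bond becomes a double bond: this step and the other members of its class, steps that start from one molecule, taken from a public data set and computed anew, share this pattern of bonds. The sorting looks at the changing bonds and at which of them share an atom, at nothing beyond in the molecule; the members hold up to 10 non-hydrogen atoms.

What does each of these atoms carry? N5 bears two methyl groups, N6 bears one methyl group, and C9 bears two hydrogens. C8 bears three nitrogens: N6, an imine nitrogen with its hydrogen, and an amino group. You are looking at one molecule, `[H]/N=[C:8](\N)[N:6](C)[CH2:9][N:5](C)C`, with a chain of reacting atoms that runs C8, N6, C9, N5, and no formal charge stands on any atom as drawn. Which bonds change? N5-C8 forms, N6-C8 breaks, C9-N5 breaks, and C9-N6 rises to a double bond. What shape do the reacting atoms take at the saddle point? They form a ring of four atoms. And what comes out? Two molecules do: `[CH2:9]=[N:6]C`, where N6 now bears its methyl group and a double bond to the methylene carbon C9, and `[H]/N=[C:8](\N)[N:5](C)C`, where C8 now bears N5 with its two methyl groups in the place of N6.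

Electronic energies in the gas phase, barriers from the minimum at the reactant end of the path; both levels on geometries from B3LYP-D3(BJ)/def2-SVP. 61.5 kcal/mol at B3LYP/def2-SVP, 59.4 kcal/mol at B3LYP-D3(BJ)/def2-SVP: this step's barrier moves by -2.1 kcal/mol between the two. Eight of ten of the 162 steps of its class computed alike show a move between -1.6 kcal/mol and +0.2 kcal/mol, with a median of -0.7 kcal/mol: this step lies under the lower end of that span. The class moves by -0.7 kcal/mol in the median, by less than its allowance; on a single step the median may help or not; for a next step computed alike expect the barrier at B3LYP-D3(BJ)/def2-SVP within 0.9 kcal/mol of its barrier at B3LYP/def2-SVP plus the class's median: of the steps counted, eight of ten or more bear that out. With nothing added this step's barriers at B3LYP/def2-SVP and at B3LYP-D3(BJ)/def2-SVP lie 2.1 kcal/mol apart; with the median added the sum reads 60.8 kcal/mol and misses by 1.4 kcal/mol: outside the allowance. The 162 steps counted include this step.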